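The bonds to be made and broken are read off the labelled atoms of `[CH:8]#[N+:1][NH-:5].CC[C:6]#[C:3]C(=O)OC>>CC[c:6]1[cH:8][n:1][nH:5][c:3]1C(=O)OC`. As drawn, from left to right, this step is a 1,3-dipolar cycloaddition of a nitrile imine to an alkyne. The molecule on the left is the parent nitrile imine, an open chain of C8, N1 and N5, with a formal positive charge on N1 and a formal negative charge on N5. Its partner is an internal alkyne with the triple bond C6-C3, an ethyl group on C6 and a methyl ester group on C3. The one molecule on the right is a neutral pyrazole, a five-membered ring of C8, C6, C3, N5 and N1 that carries the ethyl group and the ester group. Two bonds form. The new bond C8-C6 joins the carbon end of the nitrile imine, which bears one hydrogen, to the alkyne carbon with the ethyl group. The new bond N5-C3 joins the nitrogen end, which also bears one hydrogen, to the alkyne carbon with the ester group. No link between two atoms is cut outright in the drawing. C8-N1 and C6-C3 are triple bonds on the left, and each is a double bond in the ring when the ring is written with alternating bonds. The formal charges on N1 and N5 are gone on the right. Both reaction energies are taken between the separate, relaxed molecules of the two sides, the reactant side's energy being taken off the product side's; in this class two molecules become one; everything here is at B3LYP-D3(BJ)/def2-SVP in the gas phase, the geometries and harmonic frequencies too; each species counts as an ideal gas at 1 atm, 298.15 K. The correction of this step is +21.7 kcal/mol: its reaction energy is -115.0 kcal/mol in electronic energy and -93.3 kcal/mol in free energy. The entropy term alone comes to +16.6 kcal/mol: the product is one molecule where two moved and turned freely, and that motion is now vibration; beside the entropy term stands +5.1 kcal/mol of zero-point energy and thermal enthalpy. Leaving the class aside and counting all 22,021 computed steps in which two molecules become one, none larger than 28 non-hydrogen atoms, +18.1 kcal/mol is the median correction, and from +16.1 kcal/mol to +19.7 kcal/mol lie four in five; where no class is known, add 18.1 kcal/mol to the electronic reaction energy and keep a margin of 2.0 kcal/mol. The margin is too narrow for some kinds of joining, though, whose correction is only about 15 kcal/mol. Set apart as this class, 384 counted steps show a median correction of +20.0 kcal/mol, with +18.5 kcal/mol to +21.5 kcal/mol for four in five; this step's own correction lies over that range. To estimate the reaction energy in free energy of a further step of this class, add 20.0 kcal/mol to its electronic reaction energy and allow 1.5 kcal/mol (how far that range reaches from its median); the margins told here describe the correction's spread, not the reaction energy's accuracy. Worked on this step, the rule by the count of molecules gives -96.9 kcal/mol; computed: -93.3 kcal/mol; 3.6 kcal/mol apart, outside the count's margin of 2.0 kcal/mol. Worked with the class's median, -115.0 kcal/mol plus 20.0 kcal/mol comes to -95.0 kcal/mol, 1.7 kcal/mol from the computed -93.3 kcal/mol, outside the class's margin of 1.5 kcal/mol; the nearer estimate is the class's.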